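Two bonds concern us in this step, `c1cc(CCCN2S(c3c(N[C@H]2[C:7](=O)[O-:2])cc(Cl)cc3Cl)(=O)=O)ccc1.[CH3:6][Cl:5]>>c1ccc(cc1)CCCN1[C@H]([C:7]([O:2][CH3:6])=O)Nc2c(c(cc(c2)Cl)Cl)S1(=O)=O.[Cl-:5]`: O2-C6 forms and C6-Cl5 breaks. What happens here is a halide displacement at carbon by a carboxylate. What stands around these atoms on our board? C6 carries three hydrogens and Cl5, and nothing else. Both bonds share C6, so C6 is the atom we keep our eyes on. O2 is one of the two oxygens of the carboxylate group on C7, and C7 is bonded to a ring carbon that carries one hydrogen and two nitrogens. That ring has six atoms, among them sulfur and both nitrogens, and it shares an edge with a benzene ring bearing two chlorines. The sulfur carries two oxygens, and one of the nitrogens carries a chain of three carbons ending in a phenyl group. In the product, O2 carries C6 as the methyl group of a methyl ester, and Cl5 is a chloride ion.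

We put our questions on the board. How long are O2-C6 and C6-Cl5 at the transition state? What are their bond orders? Does C7-O2, the neighbouring bond, take part as well? And how large is the barrier?

Two reference lengths go on the board, C6-Cl5 at 1.81 Å at the path's start and O2-C6 at 1.47 Å at the path's product end. Next to them we set lengths of 1.87 Å for O2-C6 and 2.38 Å for C6-Cl5 in the transition structure. Before we read the bonds, note that Wiberg bond orders and charges are from GFN2-xTB. The two bonds we named show an O2-C6 bond order of 0.46 in the transition structure and a C6-Cl5 bond order of 0.40. Inside the carboxylate group we read a C7-O2 bond order of 1.35. Now the electrons: which partner gives them? The substrate has given up charge at the saddle point, and the chloromethane has taken up charge at the transition state.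

That leaves the height of the step. Both geometries and energies rest on OrbMol v2 (a neural network potential). As we read it, the measure is gas-phase electronic energy, from the complex of both partners, unless noted. The computation yields a barrier that comes to 23.5 kcal/mol. One starting conformer underlies the barrier. The potential was trained to match ωB97M-V/def2-TZVPD.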